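Which bonds have to be made and broken in `CC[C:9]1=[CH:6][C@@H:3]2CC[C@H:7]1[C:5]2=[O:8]>>CC[C:9]1=[CH:7]CC[CH:3]=[CH:6]1.[C-:5]#[O+:8]`, and which molecules stand on each side?

As drawn, from left to right, this step is a cheletropic loss of carbon monoxide from a cyclic ketone to a diene.

C3-C5 and C7-C5 have to break, and these two bonds are gone on the product side. In the reactant, C5 is the carbonyl carbon, double-bonded to O8 and joined to C3 and C7. The reactant is a bicyclic ketone: a six-membered carbon ring runs through C3, C6, C9, C7 and two methylene groups, and C5 spans that ring from C3 to C7 as a bridge of a single atom. C9 carries an ethyl group and is double-bonded to C6, which bears one hydrogen. C3 and C7 each bear one hydrogen and are drawn as stereocentres. Two molecules stand on the product side. One is carbon monoxide, made up of C5 and O8, with a negative formal charge on C5 and a positive one on O8; C5-O8 rises to a triple bond. The other is the six-membered ring with its ethyl group, now a diene. C3-C6 rises to a double bond, C9-C7 rises to a double bond, and C6-C9 drops to a single bond. In this diene, C3 and C7 are alkene carbons, each with one hydrogen.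

The geometries come from B3LYP-D3(BJ)/def2-SVP and stay the same at both levels; each reaction energy is taken between the separate, relaxed molecules of the two sides; electronic energies in the gas phase are used throughout.

For this step the calculation gives a reaction energy of 11.4 kcal/mol at B3LYP-D3(BJ)/def2-SVP and of 5.4 kcal/mol at B3LYP-D3(BJ)/def2-TZVP: a shift of -6.0 kcal/mol.

For this class (454 counted steps), the median shift is -6.3 kcal/mol and eight of ten fall between -6.9 kcal/mol and -5.6 kcal/mol; among those counted, this step lies inside that span.

Given a further step of the class, take 6.3 kcal/mol off the value at B3LYP-D3(BJ)/def2-SVP, and the result estimates that step's reaction energy at B3LYP-D3(BJ)/def2-TZVP, give or take 0.7 kcal/mol (how far that span reaches from its median); such a margin covers the move from one level to the other and says nothing of the error left at the second.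

For this step the rule yields 11.4 kcal/mol less 6.3 kcal/mol, that is 5.1 kcal/mol, against 5.4 kcal/mol at B3LYP-D3(BJ)/def2-TZVP, 0.3 kcal/mol away, inside the margin.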